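`CC[C:1](/[CH:6]=[N:7]/COC(C)=O)=[N+:8]=[N-:2]`

Notes to self, reading the drawing first. An ethyl group sits on C1, and the diazo unit runs out from C1 through N8, with its formal plus charge, to N2, with its formal minus charge. N2 bears no substituent at all. On the imine nitrogen N7 sits a methylene group that carries an acetate ester through its oxygen, and C6, the imine carbon, bears one hydrogen. The step as drawn: `CC[C:1](/[CH:6]=[N:7]/COC(C)=O)=[N+:8]=[N-:2]>>CC[c:1]1[cH:6][n:7](COC(C)=O)[n:2][n:8]1`. As drawn, from left to right, this step is a ring closure of an alpha-diazoimine to a 1,2,3-triazole. The left side is one open-chain molecule, and the right side is one molecule as well, a triazole with the ester-bearing methylene on the ring nitrogen N7. Counting along the chain from N2 through N8, C1 and C6 to N7 gives five atoms, and the new bond joins the two ends of that chain. N7-N2 forms; it is the one new bond on the product side, and no bond is lost as drawn. With the ring written in alternating bonds, C6-C1 rises to a double bond, and N7-C6 and C1-N8 each drop to a single bond. The formal charges on N8 and N2 are absent on the right. A reaction energy here is the product side's energy less the reactant side's, taken between the reactant and the product, each at its lowest located minimum; a single level serves throughout, B3LYP-D3(BJ)/def2-SVP in the gas phase, for geometries and harmonic frequencies too; the class is one in which one molecule becomes another; free energies are for ideal gases at 298.15 K, each species at 1 atm; the entropy term of a correction is minus that temperature times the change of entropy, so a loss of entropy gives it a plus sign. In electronic energy the reaction energy is -21.1 kcal/mol, in free energy -17.5 kcal/mol: this step's correction comes to +3.6 kcal/mol. The correction splits into +1.3 kcal/mol from zero-point energy and thermal enthalpy and +2.3 kcal/mol from the entropy term. Class aside, over 17,607 computed steps in which one molecule becomes another, none larger than 26 non-hydrogen atoms, the middle one of the corrections is +0.1 kcal/mol; four in five stay between -1.6 kcal/mol and +3.1 kcal/mol; for a step whose class is not counted, that gives the rule by the count of molecules: the electronic reaction energy as it stands, margin 3.0 kcal/mol. Counting this class alone, 92 steps give a median correction of +3.1 kcal/mol, four in five between +2.3 kcal/mol and +3.7 kcal/mol; this step lies inside that range. The reaction energy in free energy of a further step of this class is estimated as its electronic reaction energy plus 3.1 kcal/mol, the margin being 0.8 kcal/mol, and at least four in five of the counted corrections lie that near the median; the two margins come from how far the corrections scatter; the error of the level itself is in neither. This step by the count of molecules: -21.1 kcal/mol unchanged, against -17.5 kcal/mol from the calculation, a gap of 3.6 kcal/mol, outside the count's margin of 3.0 kcal/mol. By the class's median, -21.1 kcal/mol plus 3.1 kcal/mol, the estimate for this step is -18.0 kcal/mol: a gap of 0.5 kcal/mol to the computed -17.5 kcal/mol, inside the class's margin of 0.8 kcal/mol; of the two the class's rule lands nearer.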